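`C[C:9](C)=[S+:4][O-:5].CC(C)(C)[C:7]#[CH:8]>>CC(C)(C)[C:7]1=[CH:8][C:9](C)(C)[S:4][O:5]1`

`C[C:9](C)=[S+:4][O-:5].C[C:7]#[CH:8]>>C[C:9]1(C)[S:4][O:5][C:7](C)=[CH:8]1`

As drawn, from left to right, either reaction is a 1,3-dipolar cycloaddition of a sulfine (a thiocarbonyl oxide) to an alkyne.

Same in both reactions, the tert-butyl member and the methyl member: the sulfine and every labelled atom. In the sulfine, carbon C9 carries two methyl groups and is double-bonded to sulfur S4, and S4 carries O5; as drawn, S4 has a positive formal charge and O5 a negative one. Each alkyne is terminal: C8 carries a hydrogen, and C7 is the inner alkyne carbon. Two bonds form, the same two in both members. C9-C8 forms, joining the sulfine carbon to the alkyne's hydrogen-bearing end, and O5-C7 forms at the other end of the alkyne. C9-S4 drops to a single bond. C8-C7 is drawn triple in the alkyne and double in the product. No bond breaks as drawn. The one group that changes sits directly on C7, an atom that gains a bond: a tert-butyl group in the tert-butyl member, a methyl group in the methyl member. Each product is a neutral five-membered ring running C9, S4, O5, C7, C8 and back to C9, with the formal charges gone. In that ring, C9 keeps its two methyl groups, C8 its hydrogen and C7 the varied group.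

Both levels are asked on one set of geometries, optimised at B3LYP-D3(BJ)/def2-SVP; the zero of both barriers is the separated molecules; two barriers that lie 1.0 kcal/mol or less apart count as too close to call; every barrier below is an electronic energy in the gas phase. The barriers at B3LYP-D3(BJ)/def2-SVP are 12.0 kcal/mol for the tert-butyl member and 14.2 kcal/mol for the methyl member; between the two lies a gap of 2.2 kcal/mol, the tert-butyl member being the lower. At ωB97M-V/def2-TZVP the barrier is 22.3 kcal/mol for the tert-butyl member and 23.6 kcal/mol for the methyl member; the tert-butyl member's is the lower by 1.3 kcal/mol. The change from B3LYP-D3(BJ)/def2-SVP to ωB97M-V/def2-TZVP moves the tert-butyl member's barrier by +10.3 kcal/mol and the methyl member's by +9.4 kcal/mol; the gap between the two, counted as the methyl member's barrier less the tert-butyl member's, changes from +2.2 kcal/mol to +1.3 kcal/mol, by 0.9 kcal/mol. Taking the counted pairs of the class together, 562 pairs of 457 reactions, the same change of level moves a barrier by 10.3 kcal/mol in the median and a pair's gap by 0.5 kcal/mol, sizes without sign; eight of ten gaps move by 1.1 kcal/mol or less; the order that is called at B3LYP-D3(BJ)/def2-SVP, in 276 pairs, stands at ωB97M-V/def2-TZVP in 214, is turned round in none and is too close to call in 62; this pair is one of those counted. With a further pair of the class in view, carry the gap over from B3LYP-D3(BJ)/def2-SVP to ωB97M-V/def2-TZVP unchanged and allow 1.1 kcal/mol, which covers eight cases of ten; against a gap's 0.5 kcal/mol, a barrier's own median move is 10.3 kcal/mol: twice as much or more; what is counted is how the change of level carries through a pair, not the error of either level. With 0.9 kcal/mol, the move of this pair's gap lies within the 1.1 kcal/mol that eight of ten keep; the tert-butyl member has the lower barrier at B3LYP-D3(BJ)/def2-SVP and at ωB97M-V/def2-TZVP alike: the order holds.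

How often such an estimate holds was counted on some computed cases of the class; for further cases it may hold less often.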